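Look first at what sits on the reacting atoms. In `c1ccc([N+:9](=[CH2:4])[O-:8])cc1` the carbon C4 is a bare methylene end, N9 carries the phenyl ring and the formal positive charge, and O8 carries the formal negative charge. In `C[C:7]#[C:3]Br` the triple bond C3-C7 has a bromine atom on C3 and a methyl group on C7. Which bonds must be made? C4-C3 forms and O8-C7 forms, so a ring closes and you arrive at `CC1=C(Br)CN(c2ccccc2)O1`. The reacting atoms form a ring of five atoms at the transition state.

How high would you put the climb from the drawings alone? The forecaster reasoned that neither the methyl group nor the bromine does much to help the alkyne. It thought that the phenyl group on nitrogen spreads out the electrons of the first partner, and it expected this to make the climb harder. With no strongly helping group on either side, one would expect a barrier typical of such plain pairings. For the reaction energy the forecaster argued that making sigma bonds at the cost of pi bonds should release energy. It mistakenly took a carbon-oxygen bond to be weaker, though such a bond is typically about as strong as a carbon-carbon one, and it expected this bond and the double bond left in the ring to keep that release moderate.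

Now you need a convention: the level is ωB97M-V/def2-TZVP//B3LYP-D3(BJ)/def2-SVP in the gas phase and the energies are given in electronic energy, unless something else is named; a barrier is counted from the separated molecules. For this saddle point the calculation gives a barrier in electronic energy above the separated molecules at ωB97M-V/def2-TZVP//B3LYP-D3(BJ)/def2-SVP in the gas phase that comes to 9.5 kcal/mol. On the height of the climb, the blind forecast of 18.0 kcal/mol for the barrier in electronic energy above the separated molecules at ωB97M-V/def2-TZVP//B3LYP-D3(BJ)/def2-SVP in the gas phase came out 8.5 kcal/mol too high. The product side closes with a reaction energy in electronic energy between the separate, relaxed molecules of the two sides at ωB97M-V/def2-TZVP//B3LYP-D3(BJ)/def2-SVP in the gas phase that comes to -58.9 kcal/mol. The blind forecast of -27.0 kcal/mol for the reaction energy in electronic energy between the separate, relaxed molecules of the two sides at ωB97M-V/def2-TZVP//B3LYP-D3(BJ)/def2-SVP in the gas phase came out 31.9 kcal/mol too high.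

Is that the only number you may call the barrier? Walk through the kinds of energy. With vibrations at their lowest level included you have a barrier in electronic energy with zero-point energy above the separated molecules at ωB97M-V/def2-TZVP//B3LYP-D3(BJ)/def2-SVP in the gas phase that comes to 10.6 kcal/mol. The enthalpy of activation is the difference in heat content between the transition state and the starting point, thermal energy included. As a shift, going from electronic energy to enthalpy at B3LYP-D3(BJ)/def2-SVP in the gas phase moves the barrier, counted from the separated molecules, by 0.7 kcal/mol, which counts as about the same. Next comes the free energy, for which the computed value is a barrier in free energy (harmonic, 1 atm) above the separated molecules at ωB97M-V/def2-TZVP//B3LYP-D3(BJ)/def2-SVP in the gas phase that comes to 21.9 kcal/mol. Treat the low modes another way and you read a barrier in free energy (low modes after Grimme, 1 atm) above the separated molecules at ωB97M-V/def2-TZVP//B3LYP-D3(BJ)/def2-SVP in the gas phase that comes to 22.9 kcal/mol. Change the standard state of the harmonic value and you obtain a barrier in free energy (harmonic, 1 M) above the separated molecules at ωB97M-V/def2-TZVP//B3LYP-D3(BJ)/def2-SVP in the gas phase that comes to 20.0 kcal/mol.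

And from where do you count? The two partners form a complex, a starting point of its own, and from it the same saddle point has a barrier in electronic energy above the complex of the two partners at ωB97M-V/def2-TZVP//B3LYP-D3(BJ)/def2-SVP in the gas phase that comes to 16.1 kcal/mol. In free energy that count yields a barrier in free energy (harmonic, 1 M) above the complex of the two partners at ωB97M-V/def2-TZVP//B3LYP-D3(BJ)/def2-SVP in the gas phase that comes to 17.8 kcal/mol. At the level of the geometry, counted from the complex of the two partners the barrier in electronic energy at B3LYP-D3(BJ)/def2-SVP in the gas phase is 8.8 kcal/mol higher than counted from the separated molecules. One caution: in a basis of this size each partner borrows the other's basis functions once the two are close, which lowers the complex and the transition state by a few kcal/mol against the separated molecules (basis-set superposition).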